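On the board we have `O=[N+]([O-])/[CH:5]=[CH:8]/[CH:7]=[CH2:3].CC(=O)[C:2](C)=[CH2:4]>>CC(=O)[C@:2]1(C)[CH2:3][CH:7]=[CH:8][C@@H:5]([N+](=O)[O-])[CH2:4]1`, and the two bonds to make are C3-C2 and C5-C4. Around the new ring, C3-C7 drops to a single bond, C8-C5 drops to a single bond, C2-C4 drops to a single bond, and C7-C8 rises to a double bond. The nitro group stays on C5, and C2 keeps its acetyl group and its methyl group, so the ring that closes has six atoms: C2, C3, C7, C8, C5 and C4. As drawn, from left to right, this step is a Diels-Alder reaction. In the calculation the saddle point is exo, with acetyl as the reference group, and s-cis.

What do we write down as the barrier of this one saddle point? Which kind of energy do we quote, and from which zero do we count it? We take one convention to start with, and then we walk away from it one change at a time. Unless something else is named, an energy here is an electronic energy at ωB97M-V/def2-TZVP on geometries from B3LYP-D3(BJ)/def2-SVP in the gas phase, and a barrier is counted from the separated molecules. On that footing the calculation gives an 18.7 kcal/mol barrier in electronic energy above the separated molecules at ωB97M-V/def2-TZVP//B3LYP-D3(BJ)/def2-SVP in the gas phase.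

Now we change the kind of energy and keep the zero. With the zero-point term in, we have a 20.4 kcal/mol barrier in electronic energy with zero-point energy above the separated molecules at ωB97M-V/def2-TZVP//B3LYP-D3(BJ)/def2-SVP in the gas phase. The enthalpy of activation is the difference in enthalpy between the transition state and the reactants: the electronic energy with zero-point and thermal terms, at constant pressure. For this step we find a 19.6 kcal/mol barrier in enthalpy above the separated molecules at ωB97M-V/def2-TZVP//B3LYP-D3(BJ)/def2-SVP in the gas phase. Now the free energy. Next comes a 33.9 kcal/mol barrier in free energy (harmonic, 1 atm) above the separated molecules at ωB97M-V/def2-TZVP//B3LYP-D3(BJ)/def2-SVP in the gas phase. The low modes get their own treatment, and we arrive at a 34.6 kcal/mol barrier in free energy (low modes after Grimme, 1 atm) above the separated molecules at ωB97M-V/def2-TZVP//B3LYP-D3(BJ)/def2-SVP in the gas phase. We turn to the standard state. The harmonic treatment now stands at a 32.0 kcal/mol barrier in free energy (harmonic, 1 M) above the separated molecules at ωB97M-V/def2-TZVP//B3LYP-D3(BJ)/def2-SVP in the gas phase. The Grimme treatment of the low modes leaves us with a 32.7 kcal/mol barrier in free energy (low modes after Grimme, 1 M) above the separated molecules at ωB97M-V/def2-TZVP//B3LYP-D3(BJ)/def2-SVP in the gas phase.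

All of that counts from the separated molecules. What becomes of the number when the two partners start from their complex? Counted from there, the bare electronic figure is a 21.5 kcal/mol barrier in electronic energy above the complex of the two partners at ωB97M-V/def2-TZVP//B3LYP-D3(BJ)/def2-SVP in the gas phase. For the harmonic free energy, the same zero carries a 25.0 kcal/mol barrier in free energy (harmonic, 1 M) above the complex of the two partners at ωB97M-V/def2-TZVP//B3LYP-D3(BJ)/def2-SVP in the gas phase. And how far apart do the two zeros lie in the calculation that supplied the geometries? Counted from the complex of the two partners the barrier in electronic energy at B3LYP-D3(BJ)/def2-SVP in the gas phase is 5.6 kcal/mol higher than counted from the separated molecules. The depth of the complex is no sharp number here: in a double-zeta basis close partners borrow each other's basis functions, and that lowers both the complex and the transition state by a few kcal/mol against the separated molecules.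

Where does the step lead? The step has a reaction energy of -41.9 kcal/mol in electronic energy between the minima at the two ends of the path at ωB97M-V/def2-TZVP//B3LYP-D3(BJ)/def2-SVP in the gas phase. It also has a reaction energy of -36.8 kcal/mol in electronic energy between the minima at the two ends of the path at B3LYP-D3(BJ)/def2-SVP in the gas phase.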